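What bonds change in the step `CCC(=O)[C:4]1=[C:5](C(F)(F)F)[N:6](C)[C:3](=[O:1])[C:2]1=O>>CCC(=O)[C:4](/[C:5](C(F)(F)F)=[N:6]/C)=[C:2]=O.[C-:3]#[O+:1]`, and where does this step stand in its class?

On the ring of the reactant `CCC(=O)[C:4]1=[C:5](C(F)(F)F)[N:6](C)[C:3](=[O:1])[C:2]1=O`, N6 carries a methyl group, C5 carries a trifluoromethyl group and C4 carries a propanoyl group, whose ketone carbonyl lies outside the ring. The step drawn here, read from left to right, is a loss of carbon monoxide from a pyrrole-2,3-dione to an imidoylketene.

The ring of the reactant has five members: C2, C3, N6, C5 and C4, that is, one nitrogen and four carbons. C3 is an amide carbonyl carbon, doubly bonded to O1 and singly bonded to N6 and C2. C2 is a ketone carbonyl carbon, bonded to C3 and C4, and the two carbonyl groups stand on adjacent atoms. C4 and C5 share the double bond of the ring.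

The product side holds two molecules: the open-chain imidoylketene `CCC(=O)[C:4](=[C:2]=O)/[C:5](=[N:6]/C)C(F)(F)F` and carbon monoxide `[C-:3]#[O+:1]`. Two bonds break, N6-C3 and C3-C2. These are the two bonds that tie C3 into the ring, and C3 leaves with O1 as carbon monoxide. No bond forms between atoms that were apart in the reactant. C3-O1, double in the reactant, is drawn as a triple bond in the product, with a formal negative charge on C3 and a formal positive charge on O1. N6-C5 rises to a double bond, the imine of the product. C4-C5 drops to a single bond. C2-C4 rises to a double bond, which makes C2 the central carbon of the ketene, and C4 is the end of the ketene that bears the propanoyl group and C5.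

All energies are electronic energies in the gas phase; reaction energies are differences between the separate, relaxed molecules of the two sides; the geometries come from B3LYP-D3(BJ)/def2-SVP and stay the same at both levels. From B3LYP/def2-SVP to B3LYP-D3(BJ)/def2-SVP this step's reaction energy goes from 31.7 kcal/mol to 35.5 kcal/mol: the reaction energy shifts by +3.8 kcal/mol. Among the 226 steps counted for this class, the median shift is +3.9 kcal/mol, with eight of ten between +3.4 kcal/mol and +4.2 kcal/mol; this step is among those counted and lies inside that span. For a further step of this class, the class's rule gives that step's reaction energy at B3LYP-D3(BJ)/def2-SVP as the one at B3LYP/def2-SVP plus 3.9 kcal/mol, give or take 0.5 kcal/mol, as far as that span reaches from the median; such a margin covers the move from one level to the other and says nothing of the error left at the second. On this step: 31.7 kcal/mol plus 3.9 kcal/mol gives 35.6 kcal/mol; the value computed at B3LYP-D3(BJ)/def2-SVP is 35.5 kcal/mol; the difference, 0.1 kcal/mol, is inside the margin. This step's reaction energy is better taken from ωB97M-V/def2-TZVP, which on the same geometries gives +25.1 kcal/mol.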